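Two new bonds have to be made in `COC/[C:8](C)=[S+:3]/[O-:2].c1coc([C:5]#[CH:4])n1>>COC[C@:8]1(C)[S:3][O:2][CH:4]=[C:5]1c1ncco1`: C8-C5 and O2-C4. No bond has to break outright. C8-S3 drops to a single bond, and C5-C4, drawn as a triple bond, drops to a double bond. S3 and O2 stay joined from one side of the arrow to the other.

Start with the left-hand partner, a sulfine. C8 carries a methyl group and a methoxymethyl group and is double-bonded to S3, and S3 carries O2. The drawing puts a formal plus charge on S3 and a formal minus charge on O2. The three atoms make a chain, C8 to S3 to O2, and its two ends are the atoms that take up the new bonds.

The right-hand partner is a terminal alkyne on an oxazole ring. C5 is the alkyne carbon joined to the oxazole, at the ring carbon between oxygen and nitrogen. C4 is the end carbon, with its hydrogen.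

Which end of the chain goes to which alkyne carbon? As drawn, C8 goes to C5 and O2 goes to C4. The new carbon-carbon bond therefore sits at the carbon bearing the oxazole, and the new carbon-oxygen bond sits at the terminal carbon. The product has a five-membered ring that runs C8, S3, O2, C4, C5 and back to C8, with its one double bond between C4 and C5. C4 keeps its hydrogen and C5 keeps the oxazole, whose atoms carry no labels and come through as drawn. S3 and O2 are drawn neutral in the product, and S3 ends bonded to C8 and O2 alone. C8 ends with four different groups, namely methyl, methoxymethyl, S3 and C5, and the product is drawn with one configuration at that stereocentre.

At the saddle point of this step the reacting atoms, C8, S3, O2, C4 and C5, form a ring of five atoms. How high is the pass into that ring?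

Each number in a solvent rests on single points at the gas-phase geometries, in electronic energy at B3LYP-D3(BJ)/def2-SVP, and is set against the gas phase; the barrier is counted from the complex of the two partners; up to 0.5 kcal/mol counts as about the same. The calculation gives this ring closure a barrier of 18.2 kcal/mol in the gas phase. The conductor-like model raises the barrier by 1.1 kcal/mol in acetonitrile and raises it by 0.6 kcal/mol in toluene. SMD raises the barrier by 0.6 kcal/mol in acetonitrile and raises it by 0.5 kcal/mol in toluene: the second counts as about the same as in the gas phase. Which of the two continuum models is used, the conductor-like one or SMD, moves the barrier by no more than 0.5 kcal/mol for either solvent. By charge is meant the IAO charge. The labelled atoms are C8, S3 and O2 of the sulfine and C5 and C4 of the alkyne; at them C8-C5 and O2-C4 form, C8-S3 drops to a single bond and C5-C4 drops to a double bond. The labelled atoms bear 0.44 e less charge, whatever its sign, at the transition state than at the reactant end of the path. Take 100 steps computed alike whose labelled atoms bear over 0.10 e less charge, signs aside, at the transition state: acetonitrile in the conductor-like model lowers the barrier in 31 of them, leaves it about the same in 36 and raises it in 33; this step is among the 33 with the higher barrier; in SMD acetonitrile raises this step's barrier. A basis as small as def2-SVP describes oxidised sulfur poorly. B3LYP-D3(BJ)/def2-SVP puts this step's gas-phase barrier too low: on the same geometries ωB97M-V/def2-TZVP gives 25.7 kcal/mol.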